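The bonds to read in the labelled reaction `O=[S:6]1(=O)[CH2:7][CH:3]=[CH:8][C@@H:5]1c1cccc(F)c1>>O=[S:6]=O.Fc1cccc(/[CH:5]=[CH:8]\[CH:3]=[CH2:7])c1` are C7-S6 and C5-S6 at the sulfur of the ring, and C7-C3, C3-C8 and C8-C5 along its carbons. The step drawn here, read from left to right, is a cheletropic loss of sulfur dioxide from a 3-sulfolene to a diene. The reactant is a five-membered ring of S6, C7, C3, C8 and C5. S6 carries two oxo oxygens and is bonded to both C7 and C5. C7 is a methylene carbon. C3 and C8 each carry one hydrogen and share the double bond of the ring. C5 carries one hydrogen and a meta-fluorophenyl group, and it is drawn as a stereocentre with a defined configuration. Two molecules stand on the product side. One is sulfur dioxide, S6 with its two oxygens. The other is an open-chain diene, a four-carbon chain running C7, C3, C8, C5, with a terminal methylene at C7 and the meta-fluorophenyl group on C5. C7-S6 breaks and C5-S6 breaks. C7-C3 rises to a double bond, C8-C5 rises to a double bond, and C3-C8 drops to a single bond. No new pair of atoms is joined. In the diene C5 is no stereocentre, and C8-C5 is drawn Z, with the aryl ring and C3 cis across it. By reaction energy is meant the difference between the separate, relaxed molecules of the two sides; only the level of the energy changes: the geometries are those of B3LYP-D3(BJ)/def2-SVP; all energies are electronic energies in the gas phase. From M06-2X/def2-TZVP to ωB97M-V/def2-TZVP this step's reaction energy goes from 14.6 kcal/mol to 15.9 kcal/mol, a shift of +1.3 kcal/mol. Over 493 counted steps of this class, shifts run from +0.4 kcal/mol to +1.5 kcal/mol in eight cases of ten, with a median of +0.8 kcal/mol; this step is among those counted and lies inside that span. As to a further step of the class, add 0.8 kcal/mol to the value at M06-2X/def2-TZVP, and the result estimates its reaction energy at ωB97M-V/def2-TZVP, allowing 0.7 kcal/mol, that span's farthest reach from its median; the margin is on the shift between the two levels alone, not on how accurate either level is. Worked on this step, 14.6 kcal/mol plus 0.8 kcal/mol makes 15.4 kcal/mol; the calculation at ωB97M-V/def2-TZVP has 15.9 kcal/mol; the difference, 0.5 kcal/mol, is inside the margin.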